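`CCC(=O)[C:9]#[N+:6][N-:2]C.C1C[C:5](=[O:8])C1`

Two bonds have to be made in this reaction, C9-O8 and N2-C5, and you read them off the drawing: `CCC(=O)[C:9]#[N+:6][N-:2]C.C1C[C:5](=[O:8])C1>>CCC(=O)[C:9]1=[N:6][N:2](C)[C:5]2(CCC2)[O:8]1`. As drawn, from left to right, this step is a 1,3-dipolar cycloaddition of a nitrile imine to a carbonyl group. What are the two molecules? The left one, `CCC(=O)[C:9]#[N+:6][N-:2]C`, is the nitrile imine: C9 bears a propanoyl group and a triple bond to N6, N6 carries the formal positive charge, and N2, with its methyl group, carries the formal negative charge. The right one, `[O:8]=[C:5]1CCC1`, is cyclobutanone, and its carbonyl carbon C5 stands in a four-membered ring with a double bond to O8. Which bond has to break outright? None: C9-N6 drops to a double bond, and O8-C5 drops to a single bond. What is new in the product, `CCC(=O)[C:9]1=[N:6][N:2](C)[C:5]2(CCC2)[O:8]1`? You find a ring of C9, N6, N2, C5 and O8, with both formal charges gone; C5 now bears O8 and N2 and stands in both rings, and C9 bears O8 and a double bond to N6 beside its propanoyl group. In this class two molecules meet at the saddle point; its barriers here are measured from the separated molecules, at B3LYP-D3(BJ)/def2-SVP, gas phase, on that level's own geometries and harmonic frequencies. A barrier with zero-point energy is the electronic barrier plus the change in the energy that vibrations retain at absolute zero. In electronic energy the barrier is 2.8 kcal/mol, with zero-point energy 4.4 kcal/mol: this step's correction comes to +1.6 kcal/mol. In the 60 steps counted for this class the median correction is +1.3 kcal/mol, four in five from +0.7 kcal/mol to +1.8 kcal/mol; this step's correction lies inside that range. The class's lesson for a further step: electronic barrier plus 1.3 kcal/mol for the barrier with zero-point energy; a margin of 0.6 kcal/mol covered at least four in five counted steps. Checked on this step itself: 4.1 kcal/mol from the rule, 4.4 kcal/mol from the calculation, a distance of 0.3 kcal/mol, inside the margin.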